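A: Two bonds change in `On1ncc(C2CCNCC2)c1-c1cn(Cc2ccccc2)[c:4]([Cl:2])n1.C1CC[NH:7]C1>>On1ncc(C2CCNCC2)c1-c1cn(Cc2ccccc2)[c:4]([NH+:7]2CCCC2)n1.[Cl-:2]`: C4-N7 forms and C4-Cl2 breaks. As drawn, the step is an attack by a neutral amine at a chlorine-bearing heteroaryl carbon.

B: What surrounds C4 in the drawing?

A: C4 sits between two ring nitrogens, and one of them bears a benzyl group. In the product N7 carries a positive formal charge, and chloride stands as a separate anion.

B: What is the barrier, then? And is that one number or several?

A: Take the setting: gas-phase electronic energy, with barriers counted from the separated molecules, except where stated. Behind structures and energies stands OrbMol v2, which is a neural network potential. For this step the computation shows a barrier of 18.3 kcal/mol above the separate molecules, in electronic energy. One initial conformer stands behind the barrier.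

B: That is bare electronic energy. What happens when we move to another kind of energy?

A: Free energy (298 K, 1 atm, low modes after Grimme) instead of electronic energy raises the barrier from the separate molecules by 15.5 kcal/mol.

B: What does the treatment of low modes after Grimme do?

A: Each vibration's entropy is placed between that of a harmonic oscillator and that of a free rotor; the softer the vibration, the closer it comes to the rotor, while zero-point energy and enthalpy stay harmonic.

B: And the free-energy figure itself?

A: The saddle point carries a barrier of 33.8 kcal/mol above the separate molecules, in free energy.

B: The count so far begins with two molecules apart. Where else can it begin?

A: With the two partners gathered in one minimum. From the partners' complex the electronic barrier is 9.9 kcal/mol higher than from the separate molecules.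

B: Give me the figures on that footing.

A: The saddle point has a barrier of 28.2 kcal/mol above the partners' complex, in electronic energy. Beside it stands a barrier of 29.1 kcal/mol above the two partners' complex, in free energy.

B: And where does the step lead?

A: The calculation gives a -16.2 kcal/mol reaction energy between the minima at either end, the products staying together as an ion pair (counted from the reactants' complex, not from the separate molecules), in electronic energy. The potential was trained to match ωB97M-V/def2-TZVPD. A shift fitted to DFT on similar steps lowered the energy of the saddle point by three tenths of a kcal/mol.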